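Start with the structures as drawn: `COC(=O)[C:5]1=[C:11](C)[C@@H:6]2[CH:8]=[CH:1][C@H:7]1[CH2:2][CH2:3]2>>COC(=O)[c:5]1[c:11](C)[cH:6][cH:8][cH:1][cH:7]1.[CH2:2]=[CH2:3]`. What sits on or next to the atoms that lose a bond? Those atoms are C6 and C7, the two bridgehead carbons: C6-C3 breaks and C7-C2 breaks. The ester group stands on C5 and the methyl group on C11, and these two carbons carry one of the double bonds of the reactant. C5 is joined to C7 and C11 to C6, so each group stands one atom away from a bridgehead. The two-carbon bridge leaves as `C=C`, and the ring that stays behind becomes `COC(=O)c1ccccc1C`.

As drawn, from left to right, this step is a retro-Diels-Alder loss of an alkene from a bicyclooctadiene to an arene.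

What has to be known before anyone quotes a barrier for this step? The level, to begin with. The reactant, the saddle point and the products were optimised at B3LYP-D3(BJ)/def2-SVP, and every other level that comes up here is a single point on those geometries. The level here is B3LYP-D3(BJ)/def2-SVP in the gas phase and the kind of energy electronic energy, save where another is named; a barrier is measured from the reactant at its lowest located minimum.

How high is the saddle point, then? The calculation finds a barrier in electronic energy above the reactant at its lowest located minimum at B3LYP-D3(BJ)/def2-SVP in the gas phase that comes to 30.5 kcal/mol. And how do the two sides of the step compare? For the step as a whole there is a reaction energy in electronic energy between the separate, relaxed molecules of the two sides at B3LYP-D3(BJ)/def2-SVP in the gas phase that comes to 1.4 kcal/mol.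

A careful reader now asks what each of these numbers owes to the choice of level. Keep the functional and change the basis set: what then? On those geometries the step has a barrier in electronic energy above the reactant at its lowest located minimum at B3LYP-D3(BJ)/def2-TZVP//B3LYP-D3(BJ)/def2-SVP in the gas phase that comes to 27.8 kcal/mol. From B3LYP-D3(BJ)/def2-SVP to B3LYP-D3(BJ)/def2-TZVP//B3LYP-D3(BJ)/def2-SVP the barrier, counted from the reactant at its lowest located minimum, falls by 2.7 kcal/mol; both barriers are in electronic energy in the gas phase. Beside it stands a reaction energy in electronic energy between the separate, relaxed molecules of the two sides at B3LYP-D3(BJ)/def2-TZVP//B3LYP-D3(BJ)/def2-SVP in the gas phase that comes to -4.7 kcal/mol.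

Next comes another functional, taken with two basis sets in turn. What does the first of them give? This pair opens with a barrier in electronic energy above the reactant at its lowest located minimum at M06-2X/6-31G(d)//B3LYP-D3(BJ)/def2-SVP in the gas phase that comes to 35.5 kcal/mol. From B3LYP-D3(BJ)/def2-SVP to M06-2X/6-31G(d)//B3LYP-D3(BJ)/def2-SVP the barrier, counted from the reactant at its lowest located minimum, rises by 5.0 kcal/mol; both barriers are in electronic energy in the gas phase. The same geometries yield a reaction energy in electronic energy between the separate, relaxed molecules of the two sides at M06-2X/6-31G(d)//B3LYP-D3(BJ)/def2-SVP in the gas phase that comes to 6.2 kcal/mol. And with the second basis set? Here the calculation has a barrier in electronic energy above the reactant at its lowest located minimum at M06-2X/def2-TZVP//B3LYP-D3(BJ)/def2-SVP in the gas phase that comes to 33.2 kcal/mol. From B3LYP-D3(BJ)/def2-SVP to M06-2X/def2-TZVP//B3LYP-D3(BJ)/def2-SVP the barrier, counted from the reactant at its lowest located minimum, rises by 2.7 kcal/mol; both barriers are in electronic energy in the gas phase. For the two sides it brings a reaction energy in electronic energy between the separate, relaxed molecules of the two sides at M06-2X/def2-TZVP//B3LYP-D3(BJ)/def2-SVP in the gas phase that comes to 1.1 kcal/mol.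

Two levels remain, each with a functional of its own. What does the first report? The step now has a barrier in electronic energy above the reactant at its lowest located minimum at PBE0-D3(BJ)/def2-SVP//B3LYP-D3(BJ)/def2-SVP in the gas phase that comes to 36.8 kcal/mol. From B3LYP-D3(BJ)/def2-SVP to PBE0-D3(BJ)/def2-SVP//B3LYP-D3(BJ)/def2-SVP the barrier, counted from the reactant at its lowest located minimum, rises by 6.3 kcal/mol; both barriers are in electronic energy in the gas phase. Its two sides stand at a reaction energy in electronic energy between the separate, relaxed molecules of the two sides at PBE0-D3(BJ)/def2-SVP//B3LYP-D3(BJ)/def2-SVP in the gas phase that comes to 11.7 kcal/mol. And the last one? On the same geometries there is a barrier in electronic energy above the reactant at its lowest located minimum at ωB97X-D/def2-TZVP//B3LYP-D3(BJ)/def2-SVP in the gas phase that comes to 37.0 kcal/mol. From B3LYP-D3(BJ)/def2-SVP to ωB97X-D/def2-TZVP//B3LYP-D3(BJ)/def2-SVP the barrier, counted from the reactant at its lowest located minimum, rises by 6.5 kcal/mol; both barriers are in electronic energy in the gas phase. Those geometries also yield a reaction energy in electronic energy between the separate, relaxed molecules of the two sides at ωB97X-D/def2-TZVP//B3LYP-D3(BJ)/def2-SVP in the gas phase that comes to 3.0 kcal/mol.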